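Two bonds have to be made in `c1ccc([C:1](COC/[CH:7]=[CH:9]/[CH:2]=[CH2:8])=[CH2:4])nc1>>c1ccc([C@@:1]23COC[C@H:7]2[CH:9]=[CH:2][CH2:8][CH2:4]3)nc1`: C8-C4 and C7-C1. No bond has to be broken outright. C9-C7, C8-C2 and C4-C1 each drop to a single bond. C2-C9 rises to a double bond.

I read the atoms once more. C1 carries the pyridine ring and the methylene end C4. C7 belongs to the diene chain C7, C9, C2, C8. An ether link, one oxygen between two methylene groups, ties C7 to C1. The product as drawn holds a six-membered carbocycle and a five-membered ring with one oxygen, fused to each other. The step drawn here, read from left to right, is an intramolecular Diels-Alder reaction. The saddle point in the calculation is trans: the two rings meet at a reacting carbon-carbon bond, and the ring fusion there is trans.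

Now to the height of this one saddle point. How high is the barrier? In which kind of energy do I count? From which zero? At which level, and in which medium? I commit to one convention: energies are given in electronic energy at ωB97M-V/def2-TZVP//B3LYP-D3(BJ)/def2-SVP in the gas phase, unless something else is named, and a barrier is counted from the reactant at its lowest located minimum. For this saddle point the calculation gives a barrier of 24.2 kcal/mol in electronic energy above the reactant at its lowest located minimum at ωB97M-V/def2-TZVP//B3LYP-D3(BJ)/def2-SVP in the gas phase.

That is one number for one saddle point. Next I vary the level and leave the structures alone. Side by side, the barrier in electronic energy above the reactant at its lowest located minimum in the gas phase, always with the saddle point and the minima on both sides as optimised at B3LYP-D3(BJ)/def2-SVP, comes to 19.3 kcal/mol at B3LYP-D3(BJ)/def2-SVP, 19.1 kcal/mol at PBE0-D3(BJ)/def2-TZVP, 24.8 kcal/mol at ωB97X-D/6-311+G(d,p) and 24.2 kcal/mol at ωB97M-V/def2-TZVP. I go on to the shifts against the level that made the geometries. In the calculation, in electronic energy in the gas phase, the change from B3LYP-D3(BJ)/def2-SVP to PBE0-D3(BJ)/def2-TZVP//B3LYP-D3(BJ)/def2-SVP moves the barrier, counted from the reactant at its lowest located minimum, by 0.2 kcal/mol, which counts as about the same. Then, in electronic energy in the gas phase, the change from B3LYP-D3(BJ)/def2-SVP to ωB97X-D/6-311+G(d,p)//B3LYP-D3(BJ)/def2-SVP raises the barrier, counted from the reactant at its lowest located minimum, by 5.5 kcal/mol.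

The medium comes last, with two solvents and two continuum models for each. For the first solvent, going from the gas phase to a conductor-like polarizable continuum model of acetonitrile at B3LYP-D3(BJ)/def2-SVP, in electronic energy, moves the barrier, counted from the reactant at its lowest located minimum, by 0.4 kcal/mol, which counts as about the same. With its second model, going from the gas phase to the SMD (solvation model based on density) continuum model of acetonitrile at B3LYP-D3(BJ)/def2-SVP, in electronic energy, moves the barrier, counted from the reactant at its lowest located minimum, by 0.1 kcal/mol, which counts as about the same. Turning to the other solvent, going from the gas phase to a conductor-like polarizable continuum model of toluene at B3LYP-D3(BJ)/def2-SVP, in electronic energy, moves the barrier, counted from the reactant at its lowest located minimum, by 0.2 kcal/mol, which counts as about the same. With its second model, going from the gas phase to the SMD (solvation model based on density) continuum model of toluene at B3LYP-D3(BJ)/def2-SVP, in electronic energy, moves the barrier, counted from the reactant at its lowest located minimum, by 0.1 kcal/mol, which counts as about the same.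

One question remains: where does the step lead? The step ends with a -33.2 kcal/mol reaction energy in electronic energy between the minima at the two ends of the path at ωB97M-V/def2-TZVP//B3LYP-D3(BJ)/def2-SVP in the gas phase. It also has a -28.6 kcal/mol reaction energy in electronic energy between the minima at the two ends of the path at B3LYP-D3(BJ)/def2-SVP in the gas phase.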